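`CC(C)C[C:6]([CH2:8][B:7](C)C)=[O:9]`

B7-O9 forms and B7-C8 breaks in this reaction: `CC(C)C[C:6]([CH2:8][B:7](C)C)=[O:9]>>CC(C)C[C:6](=[CH2:8])[O:9][B:7](C)C`. The step drawn here, read from left to right, is a 1,3-shift of boron from carbon to oxygen in an alpha-boryl ketone.

The reactant is an open-chain ketone. Its carbonyl carbon, C6, carries three groups: the oxygen O9 through a double bond, an isobutyl group through that group's methylene carbon, and C8. C8 is a methylene carbon with two hydrogens, and its remaining bond goes to boron. That boron, B7, bears two methyl groups as well as C8. O9 is bonded to C6 alone and has no bond to B7 in the reactant. Along the reacting chain the atoms run B7, C8, C6, O9, so two carbons separate boron from oxygen, and the new bond joins the two ends of this chain. No ring is drawn in either molecule. No formal charge is drawn on any atom on either side of the arrow. The two hydrogens on C8 stay where they are, and the isobutyl group and the two methyl groups on boron take no part in any bond change. One molecule goes in and one isomer comes out.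

In the product, C8-C6 rises to a double bond and C6-O9 drops to a single bond. O9 now bridges C6 and B7, B7 bears O9 and its two methyl groups, and C8 is a methylene end of the new double bond.

The geometries come from B3LYP-D3(BJ)/def2-SVP; the barriers, electronic energies in the gas phase, count from the reactant at its lowest located minimum. At B3LYP-D3(BJ)/def2-SVP this step's barrier is 10.9 kcal/mol, at B3LYP-D3(BJ)/def2-TZVP 12.2 kcal/mol: a move by +1.3 kcal/mol. The class's own record, 50 steps computed alike: a median move of +1.4 kcal/mol, eight of ten from +0.7 kcal/mol to +1.7 kcal/mol: this step lies inside that span. What to allow for on a next step of this class computed alike: 0.7 kcal/mol around the barrier at B3LYP-D3(BJ)/def2-SVP with the class's median added, as in eight of ten or more of these steps. For this step the sum is 12.3 kcal/mol and the barrier at B3LYP-D3(BJ)/def2-TZVP 12.2 kcal/mol: 0.1 kcal/mol apart, within the allowance; without the median added the miss is 1.3 kcal/mol; this step is itself among the 50 steps counted.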